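The groups on the reacting atoms can be read straight from the drawing: `CC(C)(C)OC[CH:1]=[O+:9][BH3-:5]>>CC(C)(C)OC[CH2:1][O:9][BH2:5]`. As drawn, from left to right, this step is a hydride shift from boron to carbon in the Lewis adduct of a borane and a carbonyl compound.

On the left stands tert-butoxyacetaldehyde with its carbonyl oxygen tied to boron. C1 is the aldehyde carbon: it carries one hydrogen, a double bond to O9 and a methylene group. That methylene group leads on to an ether oxygen, and the ether oxygen bears a tert-butyl group. The ether oxygen therefore stands two bonds away from C1. O9 has two neighbours, C1 and B5, and is drawn with a formal plus charge. B5 has four neighbours, O9 and three hydrogens, and is drawn with a formal minus charge. The pair of opposite charges sits on two bonded atoms, and the molecule as a whole is neutral. One of the three hydrogens on boron is H5, the hydrogen that the step transfers. The other two stay on B5 on both sides of the arrow.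

The drawing asks for these changes. The B5-H5 bond breaks. The H5-C1 bond forms. C1-O9 drops to a single bond. The line between B5 and O9 is drawn single on both sides of the arrow. The methylene group, the ether oxygen and the tert-butyl group are drawn the same on both sides.

New in the product, `[BH2:5][O:9][CH2:1]COC(C)(C)C`, is a second hydrogen on C1, which is now a methylene carbon bearing the former H5; O9 has lost its formal charge, and B5 is a neutral boron with three neighbours, O9 and two hydrogens.

In this class one molecule passes through the saddle point; level, geometries and harmonic frequencies: B3LYP-D3(BJ)/def2-SVP, gas phase; both barriers count from the reactant at its lowest located minimum. Added here is the change in zero-point energy, the energy that a molecule's vibrations keep even at absolute zero. A correction of -0.9 kcal/mol leads from 15.5 kcal/mol in electronic energy to 14.6 kcal/mol with zero-point energy. 177 reactions of the class are counted: their median correction is -0.9 kcal/mol, and four of five run from -1.2 kcal/mol to -0.7 kcal/mol. A margin of 0.3 kcal/mol around the electronic barrier less 0.9 kcal/mol took in at least four in five of these reactions: keep it for a further reaction. 15.5 kcal/mol less 0.9 kcal/mol leaves 14.6 kcal/mol; computed: 14.6 kcal/mol; the gap, 0.0 kcal/mol, lies inside the margin.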